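Student: What has to happen, bond by bond, when carbon monoxide goes into this ring?

Tutor: Read it off the labelled reaction, `[C-:8]#[O+:1].[H]/N=[C:7]1/C(C)N[N:6]1C>>[H]/N=[C:7]1/C(C)N[N:6](C)[C:8]1=[O:1]`. C8-C7 forms and N6-C8 forms, while N6-C7 breaks. So the carbon C8 ends up between two atoms that were direct neighbours in the ring, and a four-membered ring becomes a five-membered one. To keep the names straight, partner A is `[C-:8]#[O+:1]`, which bears O1 and C8, and partner B is `[H]/N=[C:7]1/C(C)N[N:6]1C`, which bears N6 and C7. Look at what sits on the reacting atoms. N6 carries a methyl group and is joined to the other ring nitrogen. C7 carries the exocyclic imine nitrogen and is joined to the ring carbon with the methyl group. C8 has only O1 on it.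

Three questions are open. How long are the three changing bonds at the saddle point? Does the old ring bond give way while the new bond to nitrogen closes, or at another time? And how high is the climb?

For the geometry, the optimised saddle point shows lengths of 1.72 Å for C8-C7 and 1.78 Å for N6-C8 and 1.69 Å for N6-C7 at the transition state. C8, C7 and N6 make up a three-membered ring there, and O1 stays outside it. On the timing at nitrogen, along the path N6-C7 and N6-C8 change together.

How far has each bond come? A word on the measures: the charges are IAO charges and the bond orders are of Wiberg's kind, in the IAO basis, at B3LYP-D3(BJ)/def2-SVP. By these measures C8-C7 stands at 64% of its change in bond order at the transition state, and N6-C8 stands at 46% of its change in bond order. For the bond that opens, N6-C7 stands at 46% of its change in bond order. As for where the saddle point lies between the two ends, this is a central transition state.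

Which partner pays for being bent into shape? Here energies come in, and energies are given in electronic energy at ωB97M-V/def2-TZVP//B3LYP-D3(BJ)/def2-SVP in the gas phase, unless something else is named, and a barrier is counted from the separated molecules. In the calculation, the electronic distortion energy of partner A at B3LYP-D3(BJ)/def2-SVP in the gas phase, 2.1 kcal/mol, is smaller than that of partner B, 27.9 kcal/mol.

What remains is the height of the climb, and the computed answer is a barrier of 60.4 kcal/mol in electronic energy above the separated molecules at ωB97M-V/def2-TZVP//B3LYP-D3(BJ)/def2-SVP in the gas phase.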